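I start with what is drawn. The azide is `Fc1ccc([N:6]=[N+:9]=[N-:7])cc1`. N6 carries the ring with the fluorine at its opposite end. N9 sits in the middle with the positive formal charge, and N7 is the free end with the negative one. The alkyne is `C[C:5]#[C:1]Br`. C5 bears the methyl group. C1 bears the bromine.

Now the product, `C[c:5]1[n:6](-c2ccc(F)cc2)[n:9][n:7][c:1]1Br`. N6 is joined to C5, the methyl carbon. N7 is joined to C1, the bromine carbon. I commit to that pairing. N6-C5 forms. N7-C1 forms. Two bonds form and nothing breaks. C5-C1 is drawn triple in the alkyne, and the product draws it as part of the new ring. That ring holds five atoms as drawn: three nitrogens and two carbons. The aryl group stays on N6 and so ends up next to the methyl carbon.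

That is the step. Next I need an energy, and an energy needs a convention. Here energies are given in electronic energy at B3LYP-D3(BJ)/def2-SVP in the gas phase, unless something else is named, and a barrier is counted from the separated molecules. The saddle point and the minima on both sides were optimised there; every other level enters as a single point on those structures.

What is open? How high is the barrier? What does each of the other three levels do to it? How does the energy of the product side stand against the reactants?

I take the shifts before the barriers, one level after another. I begin with the level that keeps the name of the geometry's own functional: going from B3LYP-D3(BJ)/def2-SVP to B3LYP/6-31G(d)//B3LYP-D3(BJ)/def2-SVP, in electronic energy in the gas phase, raises the barrier, counted from the separated molecules, by 4.9 kcal/mol (this shift includes the effect of dropping the dispersion correction). Then the next name: going from B3LYP-D3(BJ)/def2-SVP to PBE0-D3(BJ)/def2-SVP//B3LYP-D3(BJ)/def2-SVP, in electronic energy in the gas phase, moves the barrier, counted from the separated molecules, by 0.6 kcal/mol, which counts as about the same. Then the third: going from B3LYP-D3(BJ)/def2-SVP to ωB97X-D/def2-SVP//B3LYP-D3(BJ)/def2-SVP, in electronic energy in the gas phase, raises the barrier, counted from the separated molecules, by 4.6 kcal/mol.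

Now the barriers themselves, in the same order of levels. At the geometry's own level the calculation finds a 16.1 kcal/mol barrier in electronic energy above the separated molecules at B3LYP-D3(BJ)/def2-SVP in the gas phase. The single point that comes next has a 20.9 kcal/mol barrier in electronic energy above the separated molecules at B3LYP/6-31G(d)//B3LYP-D3(BJ)/def2-SVP in the gas phase. After it stands a 16.7 kcal/mol barrier in electronic energy above the separated molecules at PBE0-D3(BJ)/def2-SVP//B3LYP-D3(BJ)/def2-SVP in the gas phase. The fourth entry is a 20.7 kcal/mol barrier in electronic energy above the separated molecules at ωB97X-D/def2-SVP//B3LYP-D3(BJ)/def2-SVP in the gas phase.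

The product side remains. For the optimised structures I get a reaction energy of -72.6 kcal/mol in electronic energy between the separate, relaxed molecules of the two sides at B3LYP-D3(BJ)/def2-SVP in the gas phase. The second level in my order comes with a reaction energy of -68.0 kcal/mol in electronic energy between the separate, relaxed molecules of the two sides at B3LYP/6-31G(d)//B3LYP-D3(BJ)/def2-SVP in the gas phase. The third has a reaction energy of -80.9 kcal/mol in electronic energy between the separate, relaxed molecules of the two sides at PBE0-D3(BJ)/def2-SVP//B3LYP-D3(BJ)/def2-SVP in the gas phase. The fourth closes the row with a reaction energy of -79.0 kcal/mol in electronic energy between the separate, relaxed molecules of the two sides at ωB97X-D/def2-SVP//B3LYP-D3(BJ)/def2-SVP in the gas phase. Outside that comparison, ωB97M-V/def2-TZVP, which benchmarks usually find more accurate, gives this step a barrier of 21.3 kcal/mol and a reaction energy of -74.7 kcal/mol on the same geometries.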